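Which bonds change in `CC(C)(C)O[C@@H:3]1[C:5](C)=[CH:4][O:2]1>>CC(C)(C)O/[CH:3]=[C:5](\C)[CH:4]=[O:2]`, and how high is the barrier of this step?

As drawn, from left to right, this step is a four-electron ring opening of a 2H-oxete.

The bond to be broken is O2-C3, and no bond between new partners has to be made. O2-C4 rises to a double bond, C5-C3 rises to a double bond, and C4-C5 drops to a single bond. The reactant is a four-membered ring of O2, C3, C5 and C4, with its one double bond between C4 and C5. C3, a stereocentre, bears a hydrogen and the oxygen of a tert-butoxy group as well as O2. C5 bears a methyl group, and C4 bears a hydrogen. The product is an open chain with an aldehyde group at C4, whose oxygen is O2, and with an enol ether carbon at C3. Across the double bond between C3 and C5, the drawing places the tert-butoxy group and the methyl group cis.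

The zero of every barrier is the reactant at its lowest located minimum; the level is B3LYP-D3(BJ)/def2-SVP throughout, and the kind of energy is electronic; the geometries are those optimised in the gas phase, and a solvent model enters by single-point energies on them. This step's barrier is 11.3 kcal/mol in the gas phase and 9.1 kcal/mol in a conductor-like polarizable continuum model of acetonitrile: a change of -2.2 kcal/mol. Among the steps counted for the class, 318 in all, the same change of medium shifts the barrier by -1.7 kcal/mol in the median, and by -2.4 kcal/mol to -0.8 kcal/mol in eight of ten; this step belongs to those counted and lies within that span. When a further step of the class is taken up, the barrier in the gas phase less 1.7 kcal/mol serves as the estimate of the one in the conductor-like model of acetonitrile; the margin on that is 0.9 kcal/mol (so far does the span reach from its median); that margin is on the change of medium alone; at 0.9 kcal/mol the margin is over half of the median's 1.7 kcal/mol: the rule says which way the barrier shifts rather than how far. On the present step 11.3 kcal/mol less 1.7 kcal/mol comes out at 9.6 kcal/mol; computed in the conductor-like model of acetonitrile, the barrier is 9.1 kcal/mol; the two lie 0.5 kcal/mol apart, inside the margin; had nothing been taken off, 2.2 kcal/mol would lie between the two.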